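In `[CH2:3]=[N+:6]=[N-:5].O=[N+]([O-])c1cccc([C:2]#[CH:8])c1>>O=[N+]([O-])c1cccc([C:2]2=[CH:8][N:5]=[N:6][CH2:3]2)c1`, which bonds have to be made and which broken? As drawn, from left to right, this step is a 1,3-dipolar cycloaddition of a diazo compound to an alkyne. Two bonds form: C3-C2 and N5-C8. Does any bond break outright? As drawn, none does: C3-N6 drops to a single bond, and C2-C8 is a triple bond on the left and a double bond on the right. What are you looking at on each side? On the left stands diazomethane, with its methylene carbon C3, an inner nitrogen N6 carrying the positive formal charge and a terminal nitrogen N5 carrying the negative one. Its partner is a benzene ring bearing an alkyne and a nitro group, meta to each other. C2 is the alkyne carbon attached to that ring, and C8 is the terminal alkyne carbon, which carries a hydrogen. On the right stands one molecule, with a new ring of five atoms attached to the nitrophenyl group, and the formal charges on N6 and N5 are gone. Which end of the diazo compound meets which alkyne carbon? The methylene carbon C3, with its two hydrogens, meets C2, the carbon bearing the aromatic ring, and the terminal nitrogen N5 meets C8, the carbon bearing the hydrogen. In this class two molecules become one; for both reaction energies the reactant side's energy is taken off the product side's: a difference between the separate, relaxed molecules of the two sides; the geometries, the harmonic frequencies and the energies all come from one level, B3LYP-D3(BJ)/def2-SVP in the gas phase; 298.15 K, every species an ideal gas at 1 atm. This step's reaction energy is -55.0 kcal/mol in electronic energy and -37.6 kcal/mol in free energy: a correction of +17.4 kcal/mol. By itself the entropy term is +13.6 kcal/mol: of two molecules' translation and rotation only one molecule's is left in the product; the rest of the correction, +3.8 kcal/mol, is zero-point energy and thermal enthalpy. Over 22,021 computed steps of every class in which two molecules become one (up to 28 non-hydrogen atoms), +18.1 kcal/mol is the median correction, and from +16.1 kcal/mol to +19.7 kcal/mol lie four in five; a step of an unknown class can go by this: add 18.1 kcal/mol to its electronic reaction energy, give or take 2.0 kcal/mol. That margin comes from the classes counted, most of them cycloadditions, and does not hold for every class: many steps that join two molecules add only about 15 kcal/mol. Set apart as this class, 479 counted steps show a median correction of +17.6 kcal/mol, with +15.8 kcal/mol to +19.3 kcal/mol for four in five; the step told here stands inside that range. The reaction energy in free energy of a further step of this class is estimated by its electronic reaction energy plus 17.6 kcal/mol, the margin being 1.8 kcal/mol, that range's farthest reach from its median; the two margins come from how far the corrections scatter; the error of the level itself is in neither. For this step the count of molecules alone leads to -36.9 kcal/mol, the calculation to -37.6 kcal/mol: a gap of 0.7 kcal/mol, inside the count's margin of 2.0 kcal/mol. By the class's median, -55.0 kcal/mol plus 17.6 kcal/mol, the estimate for this step is -37.4 kcal/mol: a gap of 0.2 kcal/mol to the computed -37.6 kcal/mol, inside the class's margin of 1.8 kcal/mol; here the class's rule comes nearer.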